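`N#C[C:2]1=[CH:5][CH:1]=[CH:6]CC1.O=[N+]([O-])[C:7]#[C:8]C(F)(F)F`

Two bonds have to be made, C2-C8 and C6-C7, in `N#C[C:2]1=[CH:5][CH:1]=[CH:6]CC1.O=[N+]([O-])[C:7]#[C:8]C(F)(F)F>>N#C[C@@:2]12CC[C@@H:6]([CH:1]=[CH:5]1)[C:7]([N+](=O)[O-])=[C:8]2C(F)(F)F`. As drawn, from left to right, this step is a Diels-Alder reaction with an alkyne as the dienophile.

On the left stand two neutral molecules. The diene is a six-membered carbon ring with two double bonds, C2-C5 and C1-C6, joined through the single bond C5-C1. C2 carries the cyano group, while C5, C1 and C6 each carry one hydrogen. Two methylene groups complete the ring between C6 and C2. The alkyne has a triple bond between C7 and C8, with a nitro group on C7 and a trifluoromethyl group on C8. The nitro nitrogen has a formal positive charge and one of its oxygens a formal negative charge.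

On the right stands one bicyclic molecule. C2 and C6 are its bridgeheads, both drawn as stereocentres, and three two-carbon bridges link them: the two methylene groups, the pair C5 and C1, and the pair C8 and C7. C2-C8 forms between the carbon with the cyano group and the carbon with the trifluoromethyl group. C6-C7 forms between the carbon with the hydrogen and the carbon with the nitro group. No pair of atoms loses its bond outright. C2-C5 drops to a single bond, and C1-C6 drops to a single bond. C5-C1 rises to a double bond. C8-C7 drops from a triple to a double bond. C2 ends with four carbon neighbours: the cyano carbon, a methylene carbon, C5 and C8. C6 ends with a hydrogen and three carbon neighbours: a methylene carbon, C1 and C7.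

The geometries come from B3LYP-D3(BJ)/def2-SVP and stay the same at both levels; electronic energies in the gas phase are used throughout; a reaction energy is the difference between the separate, relaxed molecules of the two sides. The reaction energy of this step is -52.0 kcal/mol at B3LYP/def2-SVP, -63.8 kcal/mol at B3LYP-D3(BJ)/def2-SVP, a shift of -11.8 kcal/mol. Over 121 counted steps of this class, the shift has its median at -8.6 kcal/mol; -10.8 kcal/mol to -6.9 kcal/mol holds eight of ten; among those counted, this step lies under that span. On a further step of the class, the class's rule gives that step's reaction energy at B3LYP-D3(BJ)/def2-SVP as the one at B3LYP/def2-SVP less 8.6 kcal/mol, usually to within 2.2 kcal/mol (how far that span reaches from its median); that margin is on the change of level alone. For this step the rule yields -52.0 kcal/mol less 8.6 kcal/mol, that is -60.6 kcal/mol; the calculation at B3LYP-D3(BJ)/def2-SVP has -63.8 kcal/mol, a gap of 3.2 kcal/mol, outside the margin.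

How often such an estimate holds was counted on some computed cases of the class; for further cases it may hold less often.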